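Question: for the step `[CH2:5]=[N+:9]=[N-:1].C[C:8](C)=[CH:6]C1CCC1>>C[C:8]1(C)[CH2:5][N:9]=[N:1][C@@H:6]1C1CCC1`, how high is the barrier, how long are the forming bonds at the transition state, and where along the path does that transition state lie?

On seeing the structures the forecaster thought that neither molecule carried a strongly withdrawing or donating group. As drawn, from left to right, this step is a 1,3-dipolar cycloaddition of a diazo compound to an alkene. Partner A is `[CH2:5]=[N+:9]=[N-:1]`, which bears N1, C5 and N9, and partner B is `C[C:8](C)=[CH:6]C1CCC1`, which bears C6 and C8. The drawing shows two methyl groups on C8 and a cyclobutyl ring on C6. C5-C8 and N1-C6 form, C5-N9 and C8-C6 each drop to a single bond, and a five-membered ring closes.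

The forecaster reasoned that the methyl groups and the cyclobutyl ring were all weakly donating alkyl groups. It concluded that the orbital match between partner A and partner B should be an ordinary one and that the barrier should lie in the usual range for an unactivated alkene. The forecaster argued that joining C5 to C8 would be costly because the two methyl groups would have to be pushed back. It expected N1 to bond more readily to C6, the end with only the cyclobutyl ring. It reasoned that this orientation should be the more demanding of the two possible ones and that the barrier should carry that extra cost. The forecaster inferred that the two forming bonds should differ at the transition state, with C5-C8 the longer and N1-C6 the shorter. It judged that both bonds should still be distant from their final lengths and that the transition state should be central on the path.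

Turning to the calculation, the path has a single stage, and its saddle point carries a single imaginary frequency of 473i cm-1. For the energies, what follows is electronic energy at M06-2X/def2-TZVP on geometries from B3LYP-D3(BJ)/def2-SVP in the gas phase, with each barrier counted from the separated molecules, wherever nothing else is named. The passage from partner A and partner B to the saddle point costs a barrier of 21.2 kcal/mol at M06-2X/def2-TZVP//B3LYP-D3(BJ)/def2-SVP in the gas phase, in electronic energy, above the separated molecules. The blind forecast of 21.0 kcal/mol for the barrier in electronic energy above the separated molecules at M06-2X/def2-TZVP//B3LYP-D3(BJ)/def2-SVP in the gas phase turned out 0.2 kcal/mol too low, which counts as a hit. The whole step comes with a reaction energy of -35.1 kcal/mol at M06-2X/def2-TZVP//B3LYP-D3(BJ)/def2-SVP in the gas phase, in electronic energy, between the separate, relaxed molecules of the two sides.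

The frontier orbitals come next. Partner A offers the HOMO of partner A at -6.1 eV at B3LYP-D3(BJ)/def2-SVP and the LUMO of partner A at -1.4 eV at B3LYP-D3(BJ)/def2-SVP. Partner B offers the HOMO of partner B at -6.3 eV at B3LYP-D3(BJ)/def2-SVP and the LUMO of partner B at 0.5 eV at B3LYP-D3(BJ)/def2-SVP. Across the two partners, the gap from the HOMO of partner A to the LUMO of partner B at B3LYP-D3(BJ)/def2-SVP, 6.7 eV, is larger than the gap from the HOMO of partner B to the LUMO of partner A at B3LYP-D3(BJ)/def2-SVP, 4.9 eV.

The optimised saddle point has C5-C8 at 2.24 Å at the transition state. The forecast of 2.40 Å for C5-C8 turned out 0.16 Å too long. The other forming bond comes in with N1-C6 at 2.31 Å. The forecast of 2.20 Å for N1-C6 turned out 0.11 Å too short, which counts as a hit. The forecast that C5-C8 would be the longer of the two forming bonds does not hold: it is the shorter. In the finished ring the calculation has C5-C8 at 1.54 Å at the product end of the path and N1-C6 at 1.49 Å.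

On the bonding at the saddle point, the charges are IAO charges and the bond orders are of Wiberg's kind, in the IAO basis, at B3LYP-D3(BJ)/def2-SVP. The forming bonds stand at a bond order of 0.35 for C5-C8 at the transition state and a bond order of 0.29 for N1-C6. The bonds already present in the partners show a bond order of 1.29 for C5-N9, a bond order of 1.52 for C8-C6 and a bond order of 2.27 for N9-N1. Between the partners, partner A has given up 0.04 e of charge at the transition state and partner B has taken up 0.04 e of charge at the transition state. C5-C8 has covered 36% of the way to its product bond order at the transition state, and N1-C6 has covered 30% of the way to its product bond order. The two forming bonds have made 33% of their change in bond order on average, with a synchronicity of 0.91 at the transition state. On where the saddle point lies, the blind forecast that the transition state would be central does not hold: the saddle point is early.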